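Seeing `C1[CH:1](CCC1)[C@H](C#N)C(N[C@H](c1ccc(cc1)Cl)C)=O.O=C1c2c(C([N:9]1[O:2])=O)cccc2>>C1[C:1](CCC1)[C@H](C#N)C(N[C@H](c1ccc(cc1)Cl)C)=O.c1c2c(C(=O)[N:9](C2=O)[OH:2])ccc1`, the forecaster thought the new H1-O2 bond fairly weak, noticeably weaker than the tertiary C1-H1 bond. This is a hydrogen atom transfer to the phthalimide N-oxyl radical. In the substrate, C1 is a ring carbon of the cyclopentane; it bears H1 and is joined to the carbon that carries the cyano group and the amide carbonyl. In the phthalimide oxyl, O2 is bonded to N9, the nitrogen between the two carbonyl groups. The forecaster saw the drawings, the changing bonds, the method and the questions, and no number.

The forecaster reasoned that the transition state should be somewhat product-like. It argued that the oxyl radical was electrophilic and that the carbon fragment would carry partial positive charge. The forecaster thought the tertiary nature of C1 would help. It expected the cyano group and the amide carbonyl to withdraw electron density inductively, and this polar mismatch should raise the barrier slightly above that of a plain tertiary alkane. The forecaster assumed that the branching next to C1 could be accommodated by a nearly linear approach of the oxyl oxygen to H1. It expected weak contact between the two partners to add to the climb. For the geometry, the forecaster expected C1-H1 to be well stretched at the transition state and H1-O2 to be fairly short.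

Energies and structures were taken from a neural network potential, OrbMol v2. The potential mimics ωB97M-V with def2-TZVPD. A small network trained on like steps at the potential's target DFT level corrected each electronic energy. For what follows, gas-phase electronic energy is meant, counted from the two partners' complex. This step carries an energy change of 13.1 kcal/mol between the path's two minima, where the products remain together as one complex. For the climb, the calculation returns a barrier that comes to 27.4 kcal/mol. The blind guess of 19.0 kcal/mol for the barrier ended up 8.4 kcal/mol too low. The barrier starts from one conformer and arrangement of the partners, and a lower one is not ruled out.

Turning to the geometry, the phthalimide part of the system has N9-O2 of length 1.25 Å at the reactant end, an N9-O2 distance of 1.33 Å in the transition structure and an N9-O2 distance of 1.36 Å at the path's end. The new bond on O2 shows an H1-O2 separation of 0.98 Å at the product end and an H1-O2 distance of 1.21 Å at the saddle. The forecast of 1.20 Å for H1-O2 lay 0.01 Å too short. The breaking bond at C1 has a C1-H1 separation of 1.09 Å at the start of the path and a C1-H1 distance of 1.31 Å at the transition state. The forecast of 1.31 Å for C1-H1 was right to the printed digit. Zero-point energy is missing from the electronic energies, and a hydrogen moves in this step.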